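On seeing `[CH2:6]=[CH:11][CH2:7][O:5][c:4]1[cH:3][cH:9][cH:1]c(C(C)=O)c1` beside `[CH2:7]=[CH:11][CH2:6][C@@H:3]1[CH:9]=[CH:1]C(C(C)=O)=C[C:4]1=[O:5]`, the forecaster thought at once of the price the benzene ring would have to pay. You can read the change off the drawings yourself. The allyl chain hangs on the ether oxygen O5 through its methylene carbon C7. In the product the same chain sits on the ring carbon C3, now through C6, the other end of the chain. So O5-C7 breaks and C3-C6 forms. Which atoms make up the cycle? O5, C7, C11, C6, C3 and C4, and the path under study has this ring of six as a boat.

How did the forecast reach a barrier? The forecaster reasoned that the ring would have to give up its special stabilisation on the way to the dienone, and it expected this to be the main cost of the step. It expected the boat arrangement to add something on top of what a chair would ask. Then the acetyl group: the forecaster judged that it would draw electron density away from the attacking ring carbon, and that it should in return stabilise the forming dienone by conjugation. The forecaster concluded that the two effects would about cancel, so that the substituent should count as neutral.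

What about the geometry? The forecaster pictured a dissociative saddle point in which both the breaking and the forming bond would be long. It expected the breaking bond to be the longer of the two, because the oxygen would let go of its allyl group readily while the ring carbon should be reluctant to pyramidalise. With bond orders transferred to about the middle, the forecaster expected a central transition state.

Now to the calculation, and you start with the geometry. Take the new carbon-carbon bond. The optimised saddle point has a C3-C6 distance of 2.26 Å at the transition state, on the way to a C3-C6 distance of 1.57 Å at the product end of the path. For this length, the blind forecast of 2.25 Å for C3-C6 at the transition state is 0.01 Å shorter than the calculated value and counts as a hit. And the ether bond? It starts from an O5-C7 distance of 1.42 Å at the reactant end of the path, and the saddle point shows an O5-C7 distance of 2.22 Å at the transition state. The forecast of 2.30 Å for O5-C7 is 0.08 Å longer than the calculated value and counts as a hit.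

How far have the two bonds come at that point? One convention is needed here: by bond order is meant the Wiberg bond order in the IAO basis, by charge the IAO charge, at B3LYP-D3(BJ)/def2-SVP. In the calculation you find a C3-C6 bond order of 0.35 at the transition state and an O5-C7 bond order of 0.24. Expressed as progress, C3-C6 has made 37% of its change in bond order, while O5-C7 has made 74% of its change in bond order. As for the sequence, along the path O5-C7 changes before C3-C6, and along the path the bonds change in one stage. The bonds around them take part as well: the computed structure carries a C4-O5 bond order of 1.47 at the transition state and a C3-C4 bond order of 1.17. In the allyl chain it carries a C7-C11 bond order of 1.54 and a C11-C6 bond order of 1.42. What does the oxygen do meanwhile? It goes from a charge of -0.33 e on O5 at the reactant end of the path to a charge of -0.45 e on O5 at the transition state. For the pair of bonds, the two forming and breaking bonds have made 56% of their change in bond order on average. On where the saddle point lies between the two sides: the blind forecast that the transition state would be central holds: the transition state is central.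

That leaves the energies, and you need the convention for them: what follows is enthalpy at ωB97M-V/def2-TZVP on geometries from B3LYP-D3(BJ)/def2-SVP in the gas phase wherever nothing else is named, with each barrier counted from the reactant at its lowest located minimum. Where does the product stand? The step comes with a reaction energy of 10.4 kcal/mol in enthalpy between the separate, relaxed molecules of the two sides at ωB97M-V/def2-TZVP//B3LYP-D3(BJ)/def2-SVP in the gas phase. And how high is the climb? The boat saddle point stands for a 44.0 kcal/mol barrier in enthalpy above the reactant at its lowest located minimum at ωB97M-V/def2-TZVP//B3LYP-D3(BJ)/def2-SVP in the gas phase. Set against that number, the blind forecast of 36.0 kcal/mol for the barrier in enthalpy above the reactant at its lowest located minimum at ωB97M-V/def2-TZVP//B3LYP-D3(BJ)/def2-SVP in the gas phase lies 8.0 kcal/mol under the calculated value.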